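Start with what the drawing shows and ask what it can settle. The azide `N#Cc1ccc([N:8]=[N+:7]=[N-:3])cc1` carries its aryl ring on N8, and that ring bears a cyano group para to the azide chain. N7 stands in the middle of the chain, and N3 is the bare terminal nitrogen. The alkene `C/[CH:6]=[CH:5]/CC#N` has one substituent on each carbon of its double bond: C6 bears a methyl group and C5 a cyanomethyl group. Either end of the azide can reach either end of the alkene, so two orientations must be considered, and each closes a ring of five atoms.

What exactly differs between them? Path 1 is drawn as `N#Cc1ccc([N:8]=[N+:7]=[N-:3])cc1.C/[CH:6]=[CH:5]/CC#N>>C[C@H:6]1[N:8](c2ccc(C#N)cc2)[N:7]=[N:3][C@@H:5]1CC#N`, and there N8-C6 and N3-C5 form. Path 2 is drawn as `N#Cc1ccc([N:8]=[N+:7]=[N-:3])cc1.C/[CH:6]=[CH:5]/CC#N>>C[C@H:6]1[N:3]=[N:7][N:8](c2ccc(C#N)cc2)[C@@H:5]1CC#N`, and there N8-C5 and N3-C6 form. Two new bonds form on each path. In both products C6-C5 drops to a single bond and N8-N7 drops to a single bond. The atoms are the same, and the pairing of nitrogen with carbon is what has changed. The drawing alone cannot rank the two orientations, and a reader needs a barrier for each.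

What might be argued from the structures before any calculation? The forecaster mistakenly reasoned that the cyano-bearing ring would make N8 the electrophilic terminus and leave N3 the nucleophilic one, though in an azide the substituted nitrogen is the nucleophilic end and the terminal nitrogen the electrophilic one. It reasoned that the methyl group would make C5 the richer carbon and that the cyanomethyl group would weakly oppose this. It inferred that N3 should then lean slightly towards C5, which does not follow from its own premises, since a nucleophilic end would seek the poorer carbon. The forecaster argued that the wide aryl ring would come to lie next to the substituent on whichever carbon N8 would attack. It expected the cyanomethyl group to be the larger one and to carry a dipole unwelcome beside that ring. N8 should therefore seek the methyl-bearing carbon C6. The forecaster expected that path 1 would have the lower barrier.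

Here the level is ωB97M-V/def2-TZVP//B3LYP-D3(BJ)/def2-SVP in the gas phase, energies are told in electronic energy and a barrier is measured from the separated molecules, save where something else is named. The blind forecast that path 1 would have the lower barrier does not hold: the barrier in electronic energy above the separated molecules at ωB97M-V/def2-TZVP//B3LYP-D3(BJ)/def2-SVP in the gas phase on path 1, 18.6 kcal/mol, and that on path 2, 19.5 kcal/mol, are about the same.

What do the two saddle points look like? Each has its reacting atoms in a ring of five atoms, and the distances across that ring are the next thing to check. For the first orientation, N8-C6 at the transition state of path 1, 2.17 Å, is longer than N3-C5, 2.11 Å. For the second, N3-C6 at the transition state of path 2, 2.08 Å, is shorter than N8-C5, 2.18 Å.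

How wide is the gap between the two barriers when it is stated directly? The barrier in electronic energy above the separated molecules at ωB97M-V/def2-TZVP//B3LYP-D3(BJ)/def2-SVP in the gas phase of path 2 and that of path 1 lie 0.9 kcal/mol apart, which counts as about the same. Can a name be put on one of them? Path 1 and path 2 lie too close to name a winner.

A sceptic would next look for a difference in the saddle points themselves. For how far each bond has come a scale is needed: the bond orders are of Wiberg's kind, in the IAO basis, at B3LYP-D3(BJ)/def2-SVP. Do the two orientations differ in progress, or in the balance between their forming bonds? The two paths are about the same in the mean share of their change in bond order that the two forming bonds have made and the synchronicity, all at the transition state. And where along the reaction do the saddle points stand? The transition state is early in both paths.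

The products remain to be checked. In the ring from path 1 the aryl-bearing N8 is bonded to the methyl-bearing C6, and in the ring from path 2 it is bonded to C5 with its cyanomethyl group. Does that exchange show in the energy released? The reaction energy in electronic energy between the separate, relaxed molecules of the two sides at ωB97M-V/def2-TZVP//B3LYP-D3(BJ)/def2-SVP in the gas phase on path 1, -32.2 kcal/mol, and that on path 2, -31.7 kcal/mol, are about the same.

Finally, how do the two barriers stand with the method that gave the geometries? The barrier in electronic energy above the separated molecules at B3LYP-D3(BJ)/def2-SVP in the gas phase on path 1, 12.1 kcal/mol, and that on path 2, 13.0 kcal/mol, are about the same.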